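The dienophile `O=[N+]([O-])/[CH:8]=[CH:6]/C(F)(F)F` carries a nitro group on C8 and a trifluoromethyl group on C6, one on each alkene carbon, drawn trans across the C8-C6 double bond. Each of these two carbons also bears one hydrogen. The diene `[CH2:3]=[CH:4][CH:2]=[CH2:1]` carries no substituent at all: C3 and C1 are its two methylene ends, and C4 and C2 are its inner carbons.

What must change when the two molecules meet? The reaction as drawn is `[CH2:3]=[CH:4][CH:2]=[CH2:1].O=[N+]([O-])/[CH:8]=[CH:6]/C(F)(F)F>>O=[N+]([O-])[C@@H:8]1[CH2:3][CH:4]=[CH:2][CH2:1][C@H:6]1C(F)(F)F`. C3-C8 forms and C1-C6 forms, which gives two new bonds. In the same step C4-C2 rises to a double bond, while C3-C4, C2-C1 and C8-C6 each drop to a single bond. The product ring holds six carbons: C3, C4, C2, C1, C6 and C8. The nitro group and the trifluoromethyl group now stand on neighbouring ring atoms.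

Where, then, is the fork? Both paths start from the same two molecules, make the same two bonds and end in the same product, `O=[N+]([O-])[C@@H]1CC=CC[C@H]1C(F)(F)F`. They go by two names, endo and exo, and the reference group for these names is the nitro group. On both paths the reacting atoms form a ring of six atoms at the transition state.

What might separate the two paths? The forecaster reasoned that the planar nitro group could overlap through its pi system with the developing orbitals at C2 and C4 on the endo path. The forecaster argued that the trifluoromethyl group would have no pi system to offer and that it would bring repulsion against the diene on the inner side. The forecaster expected that the endo path would have the lower barrier.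

Unless something else is named, barriers are counted from the separated molecules and given in electronic energy, in the gas phase, at ωB97M-V/def2-TZVP//B3LYP-D3(BJ)/def2-SVP. Now the two barriers: the blind forecast that the endo path would have the lower barrier does not hold: the barrier in electronic energy above the separated molecules at ωB97M-V/def2-TZVP//B3LYP-D3(BJ)/def2-SVP in the gas phase on the exo path, 12.0 kcal/mol, and that on the endo path, 11.7 kcal/mol, are about the same.

How wide is the gap between them? The barrier in electronic energy above the separated molecules at ωB97M-V/def2-TZVP//B3LYP-D3(BJ)/def2-SVP in the gas phase of the endo path and that of the exo path lie 0.3 kcal/mol apart, which counts as about the same. What does that leave for a verdict between the paths? The endo path and the exo path lie too close to name a winner.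

The next question is where each transition state stands along its path, and the comparison needs two terms defined. By bond order is meant the Wiberg bond order in the IAO basis, by charge the IAO charge, at B3LYP-D3(BJ)/def2-SVP. On position, the transition state is early in both paths.

Do the two transition states part on the new bonds or on the charges at the four carbons that join? Taking these bonds and atoms one by one, the two paths are about the same in the share of its change in bond order that C3-C8 has made, the share of its change in bond order that C1-C6 has made, the charge on C3, the charge on C1, the charge on C8 and the charge on C6, all at the transition state.

One more pair of barriers remains, taken from the geometries' own level. The barrier in electronic energy above the separated molecules at B3LYP-D3(BJ)/def2-SVP in the gas phase on the exo path, 4.5 kcal/mol, and that on the endo path, 4.3 kcal/mol, are about the same.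

What remains is the product side of the two paths. The reaction energy in electronic energy between the separate, relaxed molecules of the two sides at ωB97M-V/def2-TZVP//B3LYP-D3(BJ)/def2-SVP in the gas phase on the exo path, -54.9 kcal/mol, and that on the endo path, -54.8 kcal/mol, are about the same.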